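Two bonds have to be made in `C1CC1[N+:7](=[CH2:1])[O-:9].C[C:4](CO)=[CH2:2]>>C[C@:4]1(CO)[CH2:1][N:7](C2CC2)[O:9][CH2:2]1`: C1-C4 and O9-C2. As drawn, from left to right, this step is a 1,3-dipolar cycloaddition of a nitrone to an alkene. Does anything have to be broken as well? As drawn, nothing is broken outright. C1-N7 drops to a single bond, and C4-C2 drops to a single bond.

Which atoms meet? C1 is the methylene end of the nitrone, bonded to N7, which carries the cyclopropyl group and a formal positive charge. O9 carries the formal negative charge. On the alkene, C2 is the methylene end, and C4 bears the methyl and hydroxymethyl groups. C1 is therefore joined to the substituted carbon C4, and O9 to the methylene end C2. Read round, the five-membered ring of the product runs C1, N7, O9, C2, C4.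

What has to be known next is where the structures come from. The saddle point, which has the endo shape, and the minima on both sides were optimised at B3LYP-D3(BJ)/def2-SVP, and every other level here is a single point on those structures. Questions remain open. What does going to PBE0-D3(BJ)/def2-SVP do to the barrier? What does going to ωB97X-D/def2-SVP do to it? How high is the barrier at each level?

Any energy needs its terms fixed, and here unless something else is named, an energy here is an electronic energy at B3LYP-D3(BJ)/def2-SVP in the gas phase and a barrier is counted from the separated molecules. Take the shifts one level at a time. For the first of the two single points, in electronic energy in the gas phase, the change from B3LYP-D3(BJ)/def2-SVP to PBE0-D3(BJ)/def2-SVP//B3LYP-D3(BJ)/def2-SVP lowers the barrier, counted from the separated molecules, by 1.4 kcal/mol. For the second, in electronic energy in the gas phase, the change from B3LYP-D3(BJ)/def2-SVP to ωB97X-D/def2-SVP//B3LYP-D3(BJ)/def2-SVP raises the barrier, counted from the separated molecules, by 1.9 kcal/mol.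

A shift alone leaves the height itself open, so the heights have to be named. The calculation assigns the optimised saddle point a barrier of 10.8 kcal/mol at B3LYP-D3(BJ)/def2-SVP in the gas phase, in electronic energy, above the separated molecules. The first single point assigns it a barrier of 9.4 kcal/mol at PBE0-D3(BJ)/def2-SVP//B3LYP-D3(BJ)/def2-SVP in the gas phase, in electronic energy, above the separated molecules. The second assigns it a barrier of 12.7 kcal/mol at ωB97X-D/def2-SVP//B3LYP-D3(BJ)/def2-SVP in the gas phase, in electronic energy, above the separated molecules.

One question is still unasked: where do the two sides of the reaction lie relative to each other, level by level? The optimised minima yield a -32.6 kcal/mol reaction energy at B3LYP-D3(BJ)/def2-SVP in the gas phase, in electronic energy, between the separate, relaxed molecules of the two sides. The first single point yields a -39.8 kcal/mol reaction energy at PBE0-D3(BJ)/def2-SVP//B3LYP-D3(BJ)/def2-SVP in the gas phase, in electronic energy, between the separate, relaxed molecules of the two sides. The second yields a -39.3 kcal/mol reaction energy at ωB97X-D/def2-SVP//B3LYP-D3(BJ)/def2-SVP in the gas phase, in electronic energy, between the separate, relaxed molecules of the two sides. Outside that comparison, ωB97M-V/def2-TZVP, which benchmarks usually find more accurate, gives this step a barrier of 16.6 kcal/mol and a reaction energy of -35.6 kcal/mol on the same geometries.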